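How high is the barrier of this step, `C[S@@:3](=[O:5])[S:6][CH2:2]c1c(F)c(F)c(F)c(F)c1F>>C[S:3][OH:5].Fc1c(F)c(F)c([CH:2]=[S:6])c(F)c1F`, and how much does that number depend on the level of theory?

Start with the bonds that have to be made and broken: H2-O5 forms, while H2-C2 and S6-S3 break. Look at the atoms one by one. H2 leaves C2, the carbon that carries the pentafluorophenyl ring, and ends up on O5. In the drawn structures, C2-S6 gains double-bond character and S3-O5 drops to a single bond. S3 keeps its methyl group, and the two products part as separate molecules.

As drawn, from left to right, this step is a syn elimination of a thiosulfinate over five centres, giving a thiocarbonyl compound and a sulfenic acid.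

At the saddle point the reacting atoms form a ring of five atoms. That saddle point and the minima on both sides were optimised at B3LYP-D3(BJ)/def2-SVP, and every other level you will meet here is a single point on those geometries.

Two questions are open now. How high is the barrier at the geometry's own level? And what does each other level give for this same saddle point?

Let us fix the ground rules: what follows is electronic energy at B3LYP-D3(BJ)/def2-SVP in the gas phase wherever nothing else is named, with each barrier counted from the reactant at its lowest located minimum. For the step above, the calculation finds a barrier of 15.3 kcal/mol in electronic energy above the reactant at its lowest located minimum at B3LYP-D3(BJ)/def2-SVP in the gas phase. The two sides of the equation stand apart by a reaction energy in electronic energy between the separate, relaxed molecules of the two sides at B3LYP-D3(BJ)/def2-SVP in the gas phase that comes to 17.7 kcal/mol.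

The next level leaves out the dispersion term and keeps the basis set. Here the step has a barrier of 14.7 kcal/mol in electronic energy above the reactant at its lowest located minimum at B3LYP/def2-SVP//B3LYP-D3(BJ)/def2-SVP in the gas phase. Its two sides show a reaction energy in electronic energy between the separate, relaxed molecules of the two sides at B3LYP/def2-SVP//B3LYP-D3(BJ)/def2-SVP in the gas phase that comes to 10.3 kcal/mol. At B3LYP-D3(BJ)/def2-SVP, in electronic energy, the D3(BJ) dispersion term moves the barrier, counted from the reactant at its lowest located minimum, by 0.6 kcal/mol, which counts as about the same.

Now put the dispersion term back and change the basis set. This single point yields a barrier of 19.9 kcal/mol in electronic energy above the reactant at its lowest located minimum at B3LYP-D3(BJ)/6-31G(d)//B3LYP-D3(BJ)/def2-SVP in the gas phase. For the two sides we have a reaction energy in electronic energy between the separate, relaxed molecules of the two sides at B3LYP-D3(BJ)/6-31G(d)//B3LYP-D3(BJ)/def2-SVP in the gas phase that comes to 19.7 kcal/mol. In electronic energy in the gas phase, the change from B3LYP-D3(BJ)/def2-SVP to B3LYP-D3(BJ)/6-31G(d)//B3LYP-D3(BJ)/def2-SVP raises the barrier, counted from the reactant at its lowest located minimum, by 4.6 kcal/mol.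

Keep that basis set and change the functional. The saddle point now stands at a barrier of 20.0 kcal/mol in electronic energy above the reactant at its lowest located minimum at M06-2X/6-31G(d)//B3LYP-D3(BJ)/def2-SVP in the gas phase. The two sides come with a reaction energy in electronic energy between the separate, relaxed molecules of the two sides at M06-2X/6-31G(d)//B3LYP-D3(BJ)/def2-SVP in the gas phase that comes to 15.2 kcal/mol. In electronic energy in the gas phase, the change from B3LYP-D3(BJ)/def2-SVP to M06-2X/6-31G(d)//B3LYP-D3(BJ)/def2-SVP raises the barrier, counted from the reactant at its lowest located minimum, by 4.7 kcal/mol.

Two levels remain, and they share a further basis set. With the same functional as in the last paragraph, the step has a barrier of 23.8 kcal/mol in electronic energy above the reactant at its lowest located minimum at M06-2X/def2-TZVP//B3LYP-D3(BJ)/def2-SVP in the gas phase. Its two sides show a reaction energy in electronic energy between the separate, relaxed molecules of the two sides at M06-2X/def2-TZVP//B3LYP-D3(BJ)/def2-SVP in the gas phase that comes to 21.1 kcal/mol. In electronic energy in the gas phase, the change from B3LYP-D3(BJ)/def2-SVP to M06-2X/def2-TZVP//B3LYP-D3(BJ)/def2-SVP raises the barrier, counted from the reactant at its lowest located minimum, by 8.5 kcal/mol.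

The final level brings in one more functional. There the step has a barrier of 22.8 kcal/mol in electronic energy above the reactant at its lowest located minimum at PBE0-D3(BJ)/def2-TZVP//B3LYP-D3(BJ)/def2-SVP in the gas phase. Its two sides are separated by a reaction energy in electronic energy between the separate, relaxed molecules of the two sides at PBE0-D3(BJ)/def2-TZVP//B3LYP-D3(BJ)/def2-SVP in the gas phase that comes to 28.1 kcal/mol. In electronic energy in the gas phase, the change from B3LYP-D3(BJ)/def2-SVP to PBE0-D3(BJ)/def2-TZVP//B3LYP-D3(BJ)/def2-SVP raises the barrier, counted from the reactant at its lowest located minimum, by 7.5 kcal/mol.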